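`O=[C:2]=[CH:9]Br.COC(OC)[CH:8]=[O:1]>>COC(OC)[C@H:8]1[C@H:9](Br)[C:2](=O)[O:1]1`

`O=[C:2]=[CH:9]Br.Fc1cc(F)cc([CH:8]=[O:1])c1>>O=[C:2]1[C@@H:9](Br)[C@H:8](c2cc(F)cc(F)c2)[O:1]1`

As drawn, from left to right, either reaction is a [2+2] cycloaddition of a ketene with a carbonyl compound to a beta-lactone.

What stays the same in both reactions is the ketene, bromoketene: an oxygen on the central carbon C2, which is double-bonded to the end carbon C9, and C9 carries one bromine and one hydrogen. The partner in each reaction is an aldehyde, with its carbonyl carbon C8 double-bonded to O1 and carrying one hydrogen. Two new bonds form in each reaction: C9-C8 and C2-O1. C9-C2 drops to a single bond, and C8-O1 drops to a single bond. No bond is drawn as breaking outright. The one change between the reactions is the group on C8, an atom of the new C9-C8 bond. In the dimethoxymethyl member the aldehyde is dimethoxyacetaldehyde, and C8 carries a carbon with two methoxy groups and one hydrogen. In the 3,5-difluorophenyl member the aldehyde is 3,5-difluorobenzaldehyde, and C8 carries a benzene ring with a fluorine at both positions meta to the point of attachment. Each product is a four-membered lactone ring of three carbons and one oxygen. In that ring C2 is the carbonyl carbon, C9 holds the bromine and C8 holds the group that differs.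

A gap is called only where it is larger than 1.0 kcal/mol; the two barriers have one kind of zero: the separated molecules; all barriers here are electronic energies from one level, B3LYP-D3(BJ)/def2-SVP; the energies in both media rest on the geometries optimised in the gas phase.

The barriers in the gas phase are 11.4 kcal/mol for the dimethoxymethyl member and 11.6 kcal/mol for the 3,5-difluorophenyl member, a gap of 0.2 kcal/mol: too close to call.

The dimethoxymethyl member's barrier stands at 12.5 kcal/mol and the 3,5-difluorophenyl member's at 9.4 kcal/mol in a conductor-like polarizable continuum model of acetonitrile: the 3,5-difluorophenyl member has the lower one, by 3.1 kcal/mol.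

The barriers move by +1.1 kcal/mol for the dimethoxymethyl member and by -2.2 kcal/mol for the 3,5-difluorophenyl member between the gas phase and the conductor-like model of acetonitrile; with its sign, as the 3,5-difluorophenyl member's barrier less the dimethoxymethyl member's, the gap reads +0.2 kcal/mol and then -3.1 kcal/mol: a move of 3.3 kcal/mol.

With 455 pairs of 355 reactions of this class counted, the same change of medium moves a barrier by 0.9 kcal/mol in the median and a pair's gap by 0.7 kcal/mol, sizes without sign; eight of ten gaps move by 1.5 kcal/mol or less; 332 of the pairs have a gap that is called in the gas phase: in the conductor-like model of acetonitrile the order is kept in 306 of these, turned round in 5 and too close to call in 21; this pair is among those counted.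

With a further pair of the class in view, carry the gap over from the gas phase to the conductor-like model of acetonitrile unchanged and allow 1.5 kcal/mol, which covers eight cases of ten; the barriers themselves move somewhat further: 0.9 kcal/mol in the median against 0.7 kcal/mol, less than twice as far; the 1.5 kcal/mol comes from the spread of the gaps' moves and holds nothing of the error of the continuum model.

This pair's own move of the gap, 3.3 kcal/mol, lies beyond the 1.5 kcal/mol of eight in ten; too close to call in the gas phase, the pair's order is called in the conductor-like model of acetonitrile: the 3,5-difluorophenyl member has the lower barrier.

How often such an estimate holds was counted on some computed cases of the class; for further cases it may hold less often.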